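Question: how high is the barrier of the step below, and how far does its value differ from level to level on one set of optimised structures?

In `CS(=O)(=O)[N:6]=[N+:7]=[N-:5]` a methanesulfonyl group stands on N6, N7 is the central nitrogen and N5 is the terminal one. In `C[C:1](C)=[CH2:4]` two methyl groups stand on C1, and C4 is a methylene end. Drawn in full, the step is `CS(=O)(=O)[N:6]=[N+:7]=[N-:5].C[C:1](C)=[CH2:4]>>CS(=O)(=O)[N:6]1[N:7]=[N:5][C:1](C)(C)[CH2:4]1`. The step drawn here, read from left to right, is a 1,3-dipolar cycloaddition of an azide to an alkene. Two bonds form, N6-C4 and N5-C1. C4-C1 drops to a single bond, and N6-N7 drops to a single bond. The drawn product holds a five-membered ring of N6, N7, N5, C1 and C4.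

At the saddle point the reacting atoms form a ring of five atoms. The saddle point and the minima on both sides were optimised at B3LYP-D3(BJ)/def2-SVP, and every other level here is a single point on those structures. What barrier and reaction energy belong to that level, and what does each single point give?

The level is B3LYP-D3(BJ)/def2-SVP in the gas phase, the energies are given in electronic energy and a barrier is counted from the separated molecules, unless something else is named. The calculation gives a barrier of 13.8 kcal/mol at B3LYP-D3(BJ)/def2-SVP in the gas phase, in electronic energy, above the separated molecules. Across the step comes a -28.6 kcal/mol reaction energy at B3LYP-D3(BJ)/def2-SVP in the gas phase, in electronic energy, between the separate, relaxed molecules of the two sides.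

Now the basis set changes while the functional stays. This single point yields a barrier of 18.4 kcal/mol at B3LYP-D3(BJ)/def2-TZVP//B3LYP-D3(BJ)/def2-SVP in the gas phase, in electronic energy, above the separated molecules. Across the step it has a -21.8 kcal/mol reaction energy at B3LYP-D3(BJ)/def2-TZVP//B3LYP-D3(BJ)/def2-SVP in the gas phase, in electronic energy, between the separate, relaxed molecules of the two sides. Going from B3LYP-D3(BJ)/def2-SVP to B3LYP-D3(BJ)/def2-TZVP//B3LYP-D3(BJ)/def2-SVP, in electronic energy in the gas phase, raises the barrier, counted from the separated molecules, by 4.6 kcal/mol.

Then the functional changes while the basis set stays. This single point yields a barrier of 14.2 kcal/mol at PBE0-D3(BJ)/def2-SVP//B3LYP-D3(BJ)/def2-SVP in the gas phase, in electronic energy, above the separated molecules. Beside that barrier stands a -36.1 kcal/mol reaction energy at PBE0-D3(BJ)/def2-SVP//B3LYP-D3(BJ)/def2-SVP in the gas phase, in electronic energy, between the separate, relaxed molecules of the two sides. Going from B3LYP-D3(BJ)/def2-SVP to PBE0-D3(BJ)/def2-SVP//B3LYP-D3(BJ)/def2-SVP, in electronic energy in the gas phase, moves the barrier, counted from the separated molecules, by 0.4 kcal/mol: the two values count as about the same.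

Another functional comes with two basis sets. The first of the pair yields a barrier of 17.5 kcal/mol at M06-2X/6-31G(d)//B3LYP-D3(BJ)/def2-SVP in the gas phase, in electronic energy, above the separated molecules. With it goes a -36.6 kcal/mol reaction energy at M06-2X/6-31G(d)//B3LYP-D3(BJ)/def2-SVP in the gas phase, in electronic energy, between the separate, relaxed molecules of the two sides. Going from B3LYP-D3(BJ)/def2-SVP to M06-2X/6-31G(d)//B3LYP-D3(BJ)/def2-SVP, in electronic energy in the gas phase, raises the barrier, counted from the separated molecules, by 3.7 kcal/mol. The second of the pair yields a barrier of 23.1 kcal/mol at M06-2X/def2-TZVP//B3LYP-D3(BJ)/def2-SVP in the gas phase, in electronic energy, above the separated molecules. With it goes a -28.6 kcal/mol reaction energy at M06-2X/def2-TZVP//B3LYP-D3(BJ)/def2-SVP in the gas phase, in electronic energy, between the separate, relaxed molecules of the two sides. Going from B3LYP-D3(BJ)/def2-SVP to M06-2X/def2-TZVP//B3LYP-D3(BJ)/def2-SVP, in electronic energy in the gas phase, raises the barrier, counted from the separated molecules, by 9.3 kcal/mol.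

One level remains, with a functional and a basis set of its own. This single point yields a barrier of 19.4 kcal/mol at ωB97X-D/6-311+G(d,p)//B3LYP-D3(BJ)/def2-SVP in the gas phase, in electronic energy, above the separated molecules. Beside that barrier stands a -33.6 kcal/mol reaction energy at ωB97X-D/6-311+G(d,p)//B3LYP-D3(BJ)/def2-SVP in the gas phase, in electronic energy, between the separate, relaxed molecules of the two sides. Going from B3LYP-D3(BJ)/def2-SVP to ωB97X-D/6-311+G(d,p)//B3LYP-D3(BJ)/def2-SVP, in electronic energy in the gas phase, raises the barrier, counted from the separated molecules, by 5.6 kcal/mol.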